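The question is how high the barrier of the step `O=[C:9]=[CH:7]F.COCC[CH:8]=[O:1]>>COCC[C@H:8]1[C@@H:7](F)[C:9](=O)[O:1]1` stands, and which number the word barrier refers to.

C7 of the ketene `O=[C:9]=[CH:7]F` carries the fluorine and a hydrogen and is doubly bonded to C9, which also bears the ketene oxygen. C8 of the aldehyde `COCC[CH:8]=[O:1]` carries a hydrogen, the double bond to O1 and a chain of two methylene groups ending in a methoxy group. The new bonds C7-C8 and C9-O1 form, while C7-C9 drops to a single bond and C8-O1 drops to a single bond. The product `COCC[C@@H]1OC(=O)[C@@H]1F` is a four-membered lactone.

The forecaster reasoned that the fluorine on C7 would make C9 more electrophilic and, mistakenly, that it would also stabilise the ketene (fluorine in fact destabilises a ketene), and that on this premise the two effects should roughly cancel in the barrier. The forecaster assumed that the ether oxygen of the chain would only mildly help O1. The forecaster reasoned that a polar transition state would get no outside stabilisation without catalyst or solvent, and that the barrier should sit in the range of uncatalysed ketene-carbonyl cycloadditions. For the overall energy, the trade of two pi bonds for two sigma bonds should pay strongly. The forecaster argued that the four-membered ring and, on the mistaken premise about the fluorine, the lost stabilisation of the ketene would take back part of that gain. It expected the lactone to lie clearly below the separated molecules, though by less than in an addition closing no such ring.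

Numbers need a convention: unless something else is named, an energy here is an electronic energy at ωB97M-V/def2-TZVP on geometries from B3LYP-D3(BJ)/def2-SVP in the gas phase, and a barrier is counted from the separated molecules. The calculation finds a 19.7 kcal/mol barrier in electronic energy above the separated molecules at ωB97M-V/def2-TZVP//B3LYP-D3(BJ)/def2-SVP in the gas phase. On the height of this climb, the blind forecast of 34.0 kcal/mol for the barrier in electronic energy above the separated molecules at ωB97M-V/def2-TZVP//B3LYP-D3(BJ)/def2-SVP in the gas phase lies 14.3 kcal/mol over the calculated value. The step as a whole comes with a -46.5 kcal/mol reaction energy in electronic energy between the separate, relaxed molecules of the two sides at ωB97M-V/def2-TZVP//B3LYP-D3(BJ)/def2-SVP in the gas phase. The blind forecast of -27.0 kcal/mol for the reaction energy in electronic energy between the separate, relaxed molecules of the two sides at ωB97M-V/def2-TZVP//B3LYP-D3(BJ)/def2-SVP in the gas phase lies 19.5 kcal/mol over the calculated value.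

Now the kind of energy, for the same saddle point. First comes a 21.6 kcal/mol barrier in electronic energy with zero-point energy above the separated molecules at ωB97M-V/def2-TZVP//B3LYP-D3(BJ)/def2-SVP in the gas phase. Next comes a 20.7 kcal/mol barrier in enthalpy above the separated molecules at ωB97M-V/def2-TZVP//B3LYP-D3(BJ)/def2-SVP in the gas phase. The free energy of activation is the difference in Gibbs free energy between the saddle point and the starting molecules, the quantity that enters a rate expression. Here the calculation arrives at a 34.1 kcal/mol barrier in free energy (harmonic, 1 atm) above the separated molecules at ωB97M-V/def2-TZVP//B3LYP-D3(BJ)/def2-SVP in the gas phase. Going from electronic energy to free energy (harmonic, 1 atm) at B3LYP-D3(BJ)/def2-SVP in the gas phase raises the barrier, counted from the separated molecules, by 14.5 kcal/mol. The treatment of the low modes gives a 34.9 kcal/mol barrier in free energy (low modes after Grimme, 1 atm) above the separated molecules at ωB97M-V/def2-TZVP//B3LYP-D3(BJ)/def2-SVP in the gas phase. The standard state gives a 32.2 kcal/mol barrier in free energy (harmonic, 1 M) above the separated molecules at ωB97M-V/def2-TZVP//B3LYP-D3(BJ)/def2-SVP in the gas phase. With both choices applied, the value is a 33.0 kcal/mol barrier in free energy (low modes after Grimme, 1 M) above the separated molecules at ωB97M-V/def2-TZVP//B3LYP-D3(BJ)/def2-SVP in the gas phase.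

Then the level of theory, on unchanged geometries: with the saddle point and the minima on both sides kept as optimised at B3LYP-D3(BJ)/def2-SVP, the barrier in electronic energy above the separated molecules in the gas phase comes to 13.8 kcal/mol at B3LYP-D3(BJ)/def2-SVP, 17.9 kcal/mol at B3LYP-D3(BJ)/def2-TZVP, 11.7 kcal/mol at PBE0-D3(BJ)/def2-SVP and 19.7 kcal/mol at ωB97M-V/def2-TZVP. Two of these moves start from the level of the geometry: going from B3LYP-D3(BJ)/def2-SVP to B3LYP-D3(BJ)/def2-TZVP//B3LYP-D3(BJ)/def2-SVP, in electronic energy in the gas phase, raises the barrier, counted from the separated molecules, by 4.1 kcal/mol, and going from B3LYP-D3(BJ)/def2-SVP to PBE0-D3(BJ)/def2-SVP//B3LYP-D3(BJ)/def2-SVP, in electronic energy in the gas phase, lowers the barrier, counted from the separated molecules, by 2.1 kcal/mol.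

Last come the continuum models of solvent. Going from the gas phase to a conductor-like polarizable continuum model of acetonitrile at B3LYP-D3(BJ)/def2-SVP, in electronic energy, moves the barrier, counted from the separated molecules, by 0.9 kcal/mol, which counts as about the same, and going from the gas phase to the SMD (solvation model based on density) continuum model of acetonitrile at B3LYP-D3(BJ)/def2-SVP, in electronic energy, lowers the barrier, counted from the separated molecules, by 1.7 kcal/mol. For the second solvent, going from the gas phase to a conductor-like polarizable continuum model of toluene at B3LYP-D3(BJ)/def2-SVP, in electronic energy, moves the barrier, counted from the separated molecules, by 0.4 kcal/mol, which counts as about the same, and going from the gas phase to the SMD (solvation model based on density) continuum model of toluene at B3LYP-D3(BJ)/def2-SVP, in electronic energy, moves the barrier, counted from the separated molecules, by 0.6 kcal/mol, which counts as about the same.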